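`[N-:7]=[N+:4]=[O:1].COC(OC)[CH:5]=[C:8](C)C>>COC(OC)[C@H:5]1[O:1][N:4]=[N:7][C:8]1(C)C`

`[N-:7]=[N+:4]=[O:1].C[C:8](C)=[CH:5]Oc1ccccc1>>C[C:8]1(C)[N:7]=[N:4][O:1][C@H:5]1Oc1ccccc1`

The two reactions shown share their class: either one, taken from left to right as drawn, is a 1,3-dipolar cycloaddition of nitrous oxide to an alkene.

The single change between the two structures is the group on C5: the dimethoxymethyl member carries a dimethoxymethyl group at that atom, the phenoxy member a phenoxy group. In each member the left-hand side holds two separate molecules. One is nitrous oxide, its atoms in the chain N7, N4, O1. The other is an alkene whose double bond joins C5 and C8, with two methyl groups on C8. The right-hand side holds one molecule, built around a ring of five atoms that runs O1, N4, N7, C8, C5. In both members that ring has two new bonds, O1-C5 and N7-C8. C5-C8 drops to a single bond, and O1-N4 drops to a single bond. On each side of each reaction the varied group is bonded directly to C5, an atom whose bonds change, and on the right-hand side that atom belongs to the ring. In the dimethoxymethyl member the atom attached to C5 is a carbon bearing two methoxy groups. In the phenoxy member it is an oxygen bearing a phenyl ring.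

Either member's reaction energy is a difference between the separate, relaxed molecules of the two sides: right-hand side less left-hand side; two reaction energies within 1.0 kcal/mol of each other are too close to call; otherwise the more negative one is named as the lower; structures are not part of the comparison: reactants and products are those of B3LYP-D3(BJ)/def2-SVP, and so are the harmonic frequencies; the four reaction energies are computed at B3LYP-D3(BJ)/def2-SVP for the gas phase; in the free energies the temperature is 298.15 K and each molecule is an ideal gas at 1 atm; where two molecules become one, the free motion of two is traded for vibration in one, and the entropy so lost puts the reaction energy in free energy above the electronic one. In electronic energy the dimethoxymethyl member shows a reaction energy of -10.9 kcal/mol, the phenoxy member one of -12.1 kcal/mol; the phenoxy member's reaction energy is the lower of the two, by 1.2 kcal/mol. In free energy the reaction energy of the dimethoxymethyl member is 4.8 kcal/mol and that of the phenoxy member 3.1 kcal/mol; the two differ by 1.7 kcal/mol, with the phenoxy member the lower. Subtracting the dimethoxymethyl member's reaction energy from the phenoxy member's gives the energy of a formal exchange: the phenoxy member's reaction forwards, the dimethoxymethyl member's backwards. As the kind of energy changes, the dimethoxymethyl member's reaction energy shifts by +15.7 kcal/mol, the phenoxy member's by +15.2 kcal/mol; the difference reads -1.2 kcal/mol in electronic energy and -1.7 kcal/mol in free energy and so changes by 0.5 kcal/mol. The count for this class covers 104 pairs built from 119 reactions: one reaction energy shifts by 14.4 kcal/mol and a pair's difference by 0.5 kcal/mol (median sizes); in eight pairs out of ten the difference changes by 1.0 kcal/mol at most; of 76 pairs with a lower member in electronic energy, that member is still the lower in free energy in 69, the other one in none, and the call is too close in 7; that count includes this pair. Looking ahead to the next pair of this class, the difference in free energy can be put equal to the one in electronic energy, a rule that is off by 1.0 kcal/mol or less eight times out of ten; the lower member stays the lower in 69 of 76 pairs that can be ranked; the 0.5 kcal/mol of a difference compares with 14.4 kcal/mol for a reaction energy on its own: at least double; agreement between the two settings is counted; the accuracy of the harmonic treatment is a separate matter. This pair's own difference changes by 0.5 kcal/mol between the two settings, within the rule's 1.0 kcal/mol; the ranking is the same both times: the phenoxy member lies lower in electronic energy and in free energy.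

How often such an estimate holds was counted on some computed cases of the class; for further cases it may hold less often.

On the same geometries ωB97M-V/def2-TZVP gives electronic reaction energies of -16.0 kcal/mol for the dimethoxymethyl member and -18.0 kcal/mol for the phenoxy member. In free energy that makes -2.8 kcal/mol for the phenoxy member, so the sign there depends on the level.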